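`C[Si](C)(C)C[C:6]1=[CH:7][CH2:4][N:5]=[N:1][C@H:9]1C>>C[Si](C)(C)C/[C:6](=[CH:9]/C)[CH:7]=[CH2:4].[N:1]#[N:5]`

`C[C@@H:9]1[N:1]=[N:5][CH2:4][CH:7]=[C:6]1Oc1ccccc1>>C/[CH:9]=[C:6](/Oc1ccccc1)[CH:7]=[CH2:4].[N:1]#[N:5]`

One class holds both reactions shown: taken from left to right as drawn, either one is a retro-Diels-Alder loss of dinitrogen from a 3,6-dihydropyridazine to a diene.

The (trimethylsilyl)methyl member and the phenoxy member share one frame: on the left-hand side stands a single six-membered ring, running C9, N1, N5, C4, C7, C6 and back to C9, with a methyl group on C9; on the right-hand side stand two molecules, dinitrogen and an open-chain diene. The same bonds change in both members. C9-N1 and C4-N5 break, and the ring is lost with them. N1 and N5 make up the dinitrogen molecule, in which N5-N1 rises to a triple bond. C9-C6 rises to a double bond, C7-C4 rises to a double bond, and C6-C7 drops to a single bond, which leaves the diene as the chain C9, C6, C7, C4. The one group that is changed stands on C6: the (trimethylsilyl)methyl member carries a (trimethylsilyl)methyl group there, bonded through its methylene carbon, and the phenoxy member a phenoxy group, bonded through its oxygen. On the left-hand side the group thus stands on a ring atom whose own bonds change, next to C9, the carbon that loses N1. On the right-hand side it stands on the same carbon, an inner atom of the diene between C9 and C7.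

Right-hand side less left-hand side, taken between the separate, relaxed molecules of the two sides: that is either member's reaction energy; at neither level is a structure relaxed again: reactants and products stand as optimised at B3LYP-D3(BJ)/def2-SVP; two reaction energies within 1.0 kcal/mol of each other are too close to call; otherwise the more negative one is named as the lower; neither the kind of energy nor the medium changes: each number is an electronic reaction energy in the gas phase. The (trimethylsilyl)methyl member has a reaction energy of -29.3 kcal/mol at B3LYP-D3(BJ)/def2-SVP, the phenoxy member one of -31.6 kcal/mol: a difference of 2.3 kcal/mol, and the phenoxy member lies lower. At B3LYP-D3(BJ)/def2-TZVP the (trimethylsilyl)methyl member shows a reaction energy of -35.5 kcal/mol, the phenoxy member one of -37.4 kcal/mol; the two differ by 1.9 kcal/mol, with the phenoxy member the lower. The difference, the phenoxy member's reaction energy less the (trimethylsilyl)methyl member's, is itself a reaction energy: that of a formal exchange, the phenoxy member's reaction run forwards and the (trimethylsilyl)methyl member's run backwards. On going from B3LYP-D3(BJ)/def2-SVP to B3LYP-D3(BJ)/def2-TZVP the reaction energy of the (trimethylsilyl)methyl member shifts by -6.2 kcal/mol, the one of the phenoxy member by -5.8 kcal/mol; the difference was -2.3 kcal/mol and becomes -1.9 kcal/mol: a change of 0.4 kcal/mol. For 315 counted pairs from 253 reactions of the class, one reaction energy shifts by 6.1 kcal/mol and a pair's difference by 0.3 kcal/mol (median sizes); in eight pairs out of ten the difference changes by 0.7 kcal/mol at most; a lower member is named at B3LYP-D3(BJ)/def2-SVP in 240 pairs; at B3LYP-D3(BJ)/def2-TZVP that member stays lower in 224, gives way in none, and the call is too close in 16; this pair was itself counted for the class. For one more pair from the class, take the difference as it stands at B3LYP-D3(BJ)/def2-SVP and use that value at B3LYP-D3(BJ)/def2-TZVP: eight pairs out of ten stay within 0.7 kcal/mol; the ranking is kept in 224 of 240 ranked pairs; a difference changes by 0.3 kcal/mol in the median, a reaction energy on its own shifts by 6.1 kcal/mol: at least twice as much; what is measured is the change of level, not the error of either level. The rule, applied to this pair, misses by 0.4 kcal/mol, within the 0.7 kcal/mol allowed; the ranking is the same both times: the phenoxy member lies lower at B3LYP-D3(BJ)/def2-SVP and at B3LYP-D3(BJ)/def2-TZVP.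

How often such an estimate holds was counted on some computed cases of the class; for further cases it may hold less often.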